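A: Look at the groups in `C[B@@H-:4](c1cc(F)cc(F)c1)[N+:1](C)=[CH2:8]>>C[B:4](c1cc(F)cc(F)c1)[N:1](C)[CH3:8]`. B4 carries a methyl group, a difluorophenyl ring and H4, and it is bonded to N1. N1 carries a methyl group and the methylene end C8, drawn double to it. As drawn, B4 bears the formal negative charge and N1 the formal positive one.

B: Which bonds have to change?

A: H4-C8 forms and B4-H4 breaks, and C8-N1 drops to a single bond. B4 and C8 are both bonded to N1, so H4 moves between two neighbours of the same atom. As drawn, from left to right, this step is a hydride shift from boron to carbon in the Lewis adduct of a borane and an imine. The step starts from the Lewis adduct of the borane and the imine, and the B-N bond stays; the saddle point and the path are computed here for that adduct alone, in the gas phase.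

B: How long are the two reacting bonds at the saddle point, and how far has each come?

A: The optimised saddle point has 1.93 Å for H4-C8 and 1.27 Å for B4-H4 at the transition state. The two ends of the path have B4-H4 measuring 1.23 Å at the reactant end of the path and H4-C8 measuring 1.10 Å at the product end of the path. Charges are IAO charges and bond orders are Wiberg bond orders in the IAO basis, at B3LYP-D3(BJ)/def2-SVP. H4-C8 has covered 11% of the way to its product bond order at the transition state, and B4-H4 has covered 19% of the way to its product bond order. This is an early transition state.

B: And the two bonds at N1, C8-N1 and B4-N1?

A: The transition state carries a C8-N1 bond order of 1.52 at the transition state and a B4-N1 bond order of 0.63. Along the path the bonds change in one stage.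

B: What charge does H4 have as it leaves boron, and what charge does the carbon receiving it have?

A: The calculation places -0.05 e on H4 at the reactant end of the path and 0.00 e on H4 at the transition state. It also places -0.07 e on C8 at the reactant end of the path and 0.01 e on C8 at the transition state.

B: How high is the climb to that saddle point?

A: Here the level is ωB97M-V/def2-TZVP//B3LYP-D3(BJ)/def2-SVP in the gas phase, energies are told in electronic energy and a barrier is measured from the reactant at its lowest located minimum, save where something else is named. The calculation gives a barrier of 29.7 kcal/mol above the reactant at its lowest located minimum, in electronic energy at ωB97M-V/def2-TZVP//B3LYP-D3(BJ)/def2-SVP in the gas phase.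

B: What happens to that climb with a continuum around the adduct?

A: The barrier, counted from the reactant at its lowest located minimum, rises by 2.6 kcal/mol on the way from the gas phase into the SMD (solvation model based on density) continuum model of acetonitrile, at B3LYP-D3(BJ)/def2-SVP, in electronic energy. The barrier, counted from the reactant at its lowest located minimum, rises by 1.2 kcal/mol on the way from the gas phase into the SMD (solvation model based on density) continuum model of toluene, at B3LYP-D3(BJ)/def2-SVP, in electronic energy.

B: Where does the step end?

A: In the calculation it ends with a reaction energy that comes to -30.6 kcal/mol between the reactant and the product, each at its lowest located minimum, in electronic energy at ωB97M-V/def2-TZVP//B3LYP-D3(BJ)/def2-SVP in the gas phase.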